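What the forecaster could see was a drawing and a list. The drawing is `CCC[C@@H:8]1[CH2:1][CH2:3][C:6]1=O`: a ring of four carbon atoms with a ketone at C6 and a propyl group on C8. C8 is joined to C1 and to C6, and C3 is joined to C1 and to C6, so C1 and C3 are the two methylene carbons of the ring. The list named the bonds that change: C3-C1 and C8-C6 break, while C3-C6 and C1-C8 each rise to a double bond. The products are the alkene `C=CCCC` and the ketene `C=C=O`. The forecaster was also told the level of theory, the medium and what was asked. It could not see a single number of the calculation: no energy, no length, no bond order.

The forecaster reasoned that the groups around the ring would decide how the two ruptures would be staggered. The forecaster argued that the propyl group would stabilise partial radical or positive character at C8. Partial unpairing at C6 should likewise be supported by the oxygen. The forecaster mistakenly reasoned that the two methylene carbons of C3-C1 would have nothing to stabilise them; in fact C3 is next to the carbonyl group, which can stabilise radical or negative character there. On the forecaster's premises, the transition state should show C8-C6 stretched further than C3-C1. The forecaster pictured C3-C1 still lagging behind at the saddle point.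

For the barrier, the forecaster reasoned from what must be paid. Two carbon-carbon single bonds would have to break at once, and the compensating double bonds would be only partly formed at the saddle point. The forecaster thought that opening the ring and producing two molecules would help. The propyl group on C8 should ease the demand only mildly. The forecaster inferred the position of the saddle point from the same picture. Both breaking bonds should be clearly lengthened, neither double bond should be complete, and the geometry should sit midway along the path.

Now to the calculated structure. For the ring bond between the two methylene carbons, the calculation starts from C3-C1 at 1.56 Å at the reactant end of the path and arrives at C3-C1 at 2.46 Å at the transition state. The forecast of 2.05 Å for C3-C1 is 0.41 Å shorter than the calculated value. The other breaking bond, on the side of the carbonyl carbon, has C8-C6 at 1.54 Å at the reactant end of the path and C8-C6 at 1.76 Å at the transition state. For this bond, the forecast of 2.25 Å for C8-C6 is 0.49 Å longer than the calculated value. Side by side in the optimised structure, C3-C1 at the transition state, 2.46 Å, is longer than C8-C6, 1.76 Å.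

By bond order is meant the Wiberg bond order in the IAO basis, by charge the IAO charge, at B3LYP-D3(BJ)/def2-SVP. How far have the bonds come at the transition state? The two breaking bonds stand at a C3-C1 bond order of 0.34 at the transition state and a C8-C6 bond order of 0.60. The ring bonds that stay in the fragments carry a C3-C6 bond order of 1.39 and a C1-C8 bond order of 1.28. As shares of the route, C3-C1 has covered 66% of the way to its product bond order, and C8-C6 has covered 37% of the way to its product bond order. At the transition state, C8-C6 is less advanced than C3-C1, and along the path C3-C1 changes before C8-C6. Along the path the bonds change in one stage. The two ruptures come with a synchronicity of 0.72 at the transition state. The two breaking bonds have made 52% of their change in bond order on average at the transition state. On the place of the saddle point along the path, the blind forecast that the transition state would be central holds: this is a central transition state.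

There remains the energy of the step. Unless something else is named, an energy here is a free energy (low modes after Grimme, 1 atm) at ωB97M-V/def2-TZVP on geometries from B3LYP-D3(BJ)/def2-SVP in the gas phase, and a barrier is counted from the reactant at its lowest located minimum. Between the two sides of the step the calculation places a reaction energy in free energy (low modes after Grimme, 1 atm) between the separate, relaxed molecules of the two sides at ωB97M-V/def2-TZVP//B3LYP-D3(BJ)/def2-SVP in the gas phase that comes to 10.0 kcal/mol. Reaching the saddle point costs a barrier of 54.3 kcal/mol in free energy (low modes after Grimme, 1 atm) above the reactant at its lowest located minimum at ωB97M-V/def2-TZVP//B3LYP-D3(BJ)/def2-SVP in the gas phase. The blind forecast of 57.0 kcal/mol for the barrier in free energy (low modes after Grimme, 1 atm) above the reactant at its lowest located minimum at ωB97M-V/def2-TZVP//B3LYP-D3(BJ)/def2-SVP in the gas phase lies 2.7 kcal/mol over the calculated value.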